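I start with the drawing: `F[C:5]F.CO[C:9]1=[CH:6]CCCC1=O>>CO[C@:9]12C(=O)CCC[C@H:6]1[C:5]2(F)F`. C9 carries the methoxy group and sits next to the ketone carbonyl. C6 carries one hydrogen. C5 carries two fluorines. The ring of the starting ketone has six atoms. The step drawn here, read from left to right, is an addition of a singlet carbene to an alkene (cyclopropanation). Two bonds form, C5-C9 and C5-C6. C9-C6 drops to a single bond.

Before any number, I set down what a forecaster made of these structures. The forecaster reasoned that the fluorine lone pairs damped the empty p orbital of the carbene. The forecaster pictured a mild electrophile that still needed activation. It reasoned that the methoxy group pushed density into the double bond and that the ketone pulled density back. The forecaster judged the double bond roughly neutral in electron richness. It expected a barrier a bit above that of a plain electron-rich alkene. For the reaction energy, the forecaster reasoned that two carbon-carbon sigma bonds replaced one pi bond and the nonbonding pair of the carbene. It thought the fluorines and the new three-membered ring would reduce the energy released. It still expected a downhill step.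

Now I need an energy. Barriers are counted from the separated molecules; unless something else is named they are given in electronic energy, in the gas phase, at ωB97M-V/def2-TZVP//B3LYP-D3(BJ)/def2-SVP. I commit to the first figure: the calculation finds a barrier in electronic energy above the separated molecules at ωB97M-V/def2-TZVP//B3LYP-D3(BJ)/def2-SVP in the gas phase that comes to 8.0 kcal/mol. The blind forecast of 12.0 kcal/mol for the barrier in electronic energy above the separated molecules at ωB97M-V/def2-TZVP//B3LYP-D3(BJ)/def2-SVP in the gas phase lies 4.0 kcal/mol over the calculated value.

I go through the kinds of energy one at a time. Zero-point energy is the vibrational energy that a molecule keeps even in its lowest level. I write down a barrier in electronic energy with zero-point energy above the separated molecules at ωB97M-V/def2-TZVP//B3LYP-D3(BJ)/def2-SVP in the gas phase that comes to 9.2 kcal/mol. Enthalpy comes next, and I note a barrier in enthalpy above the separated molecules at ωB97M-V/def2-TZVP//B3LYP-D3(BJ)/def2-SVP in the gas phase that comes to 8.7 kcal/mol. Then I reach free energy, with a barrier in free energy (harmonic, 1 atm) above the separated molecules at ωB97M-V/def2-TZVP//B3LYP-D3(BJ)/def2-SVP in the gas phase that comes to 20.7 kcal/mol. Going from electronic energy to free energy (harmonic, 1 atm) at B3LYP-D3(BJ)/def2-SVP in the gas phase raises the barrier, counted from the separated molecules, by 12.7 kcal/mol. I turn to the treatment of low modes and get a barrier in free energy (low modes after Grimme, 1 atm) above the separated molecules at ωB97M-V/def2-TZVP//B3LYP-D3(BJ)/def2-SVP in the gas phase that comes to 21.2 kcal/mol. The standard state is my next change, and it brings a barrier in free energy (harmonic, 1 M) above the separated molecules at ωB97M-V/def2-TZVP//B3LYP-D3(BJ)/def2-SVP in the gas phase that comes to 18.8 kcal/mol. Both changes in place leave me with a barrier in free energy (low modes after Grimme, 1 M) above the separated molecules at ωB97M-V/def2-TZVP//B3LYP-D3(BJ)/def2-SVP in the gas phase that comes to 19.3 kcal/mol.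

Where does the step lead? The calculation reports a -41.7 kcal/mol reaction energy in electronic energy between the separate, relaxed molecules of the two sides at ωB97M-V/def2-TZVP//B3LYP-D3(BJ)/def2-SVP in the gas phase. I also have a -40.5 kcal/mol reaction energy in electronic energy between the minima at the two ends of the path at ωB97M-V/def2-TZVP//B3LYP-D3(BJ)/def2-SVP in the gas phase. The geometry level gives a -42.3 kcal/mol reaction energy in electronic energy between the minima at the two ends of the path at B3LYP-D3(BJ)/def2-SVP in the gas phase. The blind forecast of -42.0 kcal/mol for the reaction energy in electronic energy between the separate, relaxed molecules of the two sides at ωB97M-V/def2-TZVP//B3LYP-D3(BJ)/def2-SVP in the gas phase lies 0.3 kcal/mol under the calculated value and counts as a hit.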